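How far apart do two kinds of calculation put the barrier of this step, and what should I allow for on a next step of its class?

Start from the drawing: `C[C@H:9](/[C:4](N)=[NH+:5]\[CH2-:7])[CH2:3]O>>C/[CH:9]=[C:4](\N)[NH:5][CH2:7][CH2:3]O`. A class here gathers steps in which the same bonds change; in this step a carbon-carbon bond forms, a carbon-carbon bond breaks, a carbon-carbon single bond becomes a double bond and a carbon-nitrogen double bond becomes a single bond; its fellow members are steps that start from one molecule, from a public data set, recomputed here. Membership goes by the changing bonds and by which of them share an atom, not by what else the molecule bears; the largest member has 9 non-hydrogen atoms.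

Look at what sits on the reacting atoms. C9 carries a hydrogen and a methyl group, and it is bonded to both C3 and C4. C3 is a methylene bearing a hydroxyl group. C4 carries an amino group and a double bond to N5. N5 bears one hydrogen and the formal positive charge, and its other neighbour, C7, is a methylene end with the formal negative charge. The two charges stand on adjacent atoms, and the reactant as a whole is neutral. C3-C9 breaks, the new bond C3-C7 forms, and C4-C9 rises to a double bond. The product bears no formal charge: N5 has its hydrogen, a single bond to C4 and a two-carbon chain, C7 then C3, ending in the hydroxyl group.

Geometries from B3LYP-D3(BJ)/def2-SVP; on them electronic energies in the gas phase, barriers from the minimum at the reactant end of the path. +0.1 kcal/mol: by so much this step's barrier moves from M06-2X/def2-TZVP, 46.4 kcal/mol, to ωB97M-V/def2-TZVP, 46.5 kcal/mol. Of its class 38 steps are computed alike: for them that move has a median of -1.1 kcal/mol, and eight of ten lie between -2.1 kcal/mol and -0.3 kcal/mol: this step lies over the upper end of that span. The barrier at ωB97M-V/def2-TZVP of a next step computed alike is estimated by its barrier at M06-2X/def2-TZVP with the class's median added, give or take 1.0 kcal/mol: in the class itself that held for eight of ten or more of the steps. With nothing added this step's barriers at M06-2X/def2-TZVP and at ωB97M-V/def2-TZVP lie 0.1 kcal/mol apart; once the median is added the distance is 1.2 kcal/mol (the sum: 45.3 kcal/mol): outside the allowance; for this one step adding the median widens the miss. This step belongs to the 38 steps counted.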